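In `C/[C:6](O)=[C:1](C)/[CH:9]=[CH:8]/C>>C[C:6]1(O)[C:1](C)=[CH:9][CH:8]1C`, C6 carries a hydroxyl group and a methyl group, C1 a methyl group, C9 a hydrogen, and C8 a hydrogen and a methyl group. A carbon-carbon bond forms, a carbon-carbon single bond becomes a double bond and two carbon-carbon double bonds become single bonds: this pattern the step shares with the other members of its class, steps that start from one molecule, all from a public data set, all recomputed alike. For the class it counts which bonds change and which of them share an atom, nothing else in the molecule; no member has more than 10 non-hydrogen atoms. The reactant is an open-chain conjugated diene: the double bond between C6 and C1 and the double bond between C9 and C8 are joined through the single bond between C1 and C9. The hydroxyl group stands directly on the doubly bonded C6, and the molecule is an enol as well as a diene. As drawn, the methyl group on C6 lies trans to C9, and the methyl group on C8 lies trans to C1. C6-C8 forms between the two ends of the diene. C6-C1 drops to a single bond, C9-C8 drops to a single bond, and C1-C9 rises to a double bond. At the saddle point the reacting atoms form a ring of four atoms. The product is a cyclobutene, with a new ring of four carbon atoms whose one double bond joins C1 and C9. C6 is now a saturated carbon bearing the hydroxyl group, the methyl group and two ring neighbours; C8 is saturated too, bearing a hydrogen, the methyl group and two ring neighbours. On geometries from B3LYP-D3(BJ)/def2-SVP throughout: electronic energies in the gas phase, with barriers from the minimum at the reactant end of the path. Between B3LYP-D3(BJ)/def2-SVP and ωB97M-V/def2-TZVP this step's barrier moves by +0.7 kcal/mol: from 47.4 kcal/mol to 48.1 kcal/mol. Over 388 steps of the class, computed alike, that change has a median of +1.2 kcal/mol; its middle eight tenths run from -0.1 kcal/mol to +2.5 kcal/mol: this step lies inside that span. The class's median move, +1.2 kcal/mol, is smaller than the allowance, so it is the allowance that counts; the barrier at ωB97M-V/def2-TZVP of a next step computed alike is estimated by its barrier at B3LYP-D3(BJ)/def2-SVP with the class's median added, give or take 1.3 kcal/mol: it held in eight of ten or more of these steps. With nothing added this step's barriers at B3LYP-D3(BJ)/def2-SVP and at ωB97M-V/def2-TZVP lie 0.7 kcal/mol apart; the class's median added gives a sum of 48.6 kcal/mol, 0.5 kcal/mol away: within the allowance. This step is one of the 388 steps counted.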